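For the step `FC(F)(F)[C:2]#[N+:4][O-:7].O=C1C=C(Br)C(=O)[CH:8]=[CH:1]1>>O=C1C=C(Br)C(=O)[C@@H:8]2[O:7][N:4]=[C:2](C(F)(F)F)[C@H:1]12`, which bonds change, which ring results, and how high is the barrier?

Two bonds have to be made, C2-C1 and O7-C8, and no bond breaks outright: C2-N4 drops to a double bond and C1-C8 drops to a single bond. One reactant, `[O-:7][N+:4]#[C:2]C(F)(F)F`, is a nitrile oxide. C2 carries the trifluoromethyl group and is triple-bonded to N4; N4 bears a formal plus charge and the terminal oxygen O7 a formal minus charge. The chain C2, N4, O7 has C2 and O7 as its two ends.

The other reactant, `O=C1[CH:1]=[CH:8]C(=O)C(Br)=C1`, is a bromoquinone: a six-membered ring with two carbonyl groups opposite each other, a bromine on one ring carbon and two ring double bonds. One of these double bonds carries the bromine. The other, C1-C8, has one hydrogen on each of its carbons, and this is the one that reacts. C1 and C8 are different atoms. Each is joined to a carbonyl carbon, but the carbonyl next to C8 has the bromine-bearing carbon as its other ring neighbour, while the carbonyl next to C1 has a ring carbon with a hydrogen. The drawn product joins C2 to C1 and O7 to C8, so O7 lands on the carbon whose neighbouring carbonyl flanks the bromine-bearing carbon.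

At the saddle point the reacting atoms C2, N4, O7, C8 and C1 form a ring of five atoms. In the drawn product `O=C1C=C(Br)C(=O)[C@@H:8]2[O:7][N:4]=[C:2](C(F)(F)F)[C@H:1]12`, a five-membered ring of O7, N4, C2, C1 and C8 is fused to the six-membered ring at C1 and C8. N4 is double-bonded to C2 and single-bonded to O7, the product carries no formal charge, and the bromine-bearing double bond and both carbonyl groups are untouched.

No structure was relaxed in a solvent: each number there rests on single points at the gas-phase geometries and is set against the gas phase; energies are electronic, at B3LYP-D3(BJ)/def2-SVP, the barrier counted from the complex of the two partners; 0.5 kcal/mol or less counts as about the same.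

The calculation finds a barrier of 12.0 kcal/mol in the gas phase.

For acetonitrile, the conductor-like model lowers the barrier by 0.1 kcal/mol; SMD raises it by 0.2 kcal/mol: both count as about the same as in the gas phase.

For toluene, the conductor-like model lowers the barrier by 0.1 kcal/mol; SMD raises it by 0.6 kcal/mol: the first counts as about the same as in the gas phase.

Between the two solvents in the conductor-like model the barrier differs by 0.0 kcal/mol, which counts as about the same.

The trifluoromethyl group stays on C2 in the product as drawn.

Charges are IAO charges.

The labelled atoms are C2, N4 and O7 of the nitrile oxide and C1 and C8 of the quinone ring; at them C2-C1 and O7-C8 form, C2-N4 drops to a double bond and C1-C8 drops to a single bond.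

Signs aside, the labelled atoms bear 0.19 e less charge at the transition state than at the reactant end of the path.

Of every 100 steps computed alike whose labelled atoms bear over 0.10 e less charge, signs aside, at the transition state, acetonitrile in the conductor-like model lowers the barrier in 30, leaves it about the same in 35 and raises it in 35: this step is one of the 35 with about the same barrier; in SMD acetonitrile leaves this step's barrier about the same.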